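Look at the reacting carbons in `c1coc(/[CH:6]=[CH:1]/[CH:8]=[CH:7]/COC[CH:9]=[CH2:3])c1>>c1coc([C@H:6]2[CH2:3][C@H:9]3COC[C@H:7]3[CH:8]=[CH:1]2)c1`, and start with what sits on them. C6 carries a furan ring. C7 carries a methylene group, and from there a tether runs through an ether oxygen and a second methylene group to C9. C3 is the terminal methylene end of the double bond to C9. Between C6 and C7 stand C1 and C8, so C6, C1, C8 and C7 make up a chain of two conjugated double bonds.

Which bonds have to change? C7-C9 forms and C6-C3 forms. C1-C6 drops to a single bond, C7-C8 drops to a single bond, C9-C3 drops to a single bond, and C8-C1 rises to a double bond. As drawn, the product has a six-membered carbon ring bearing the furan ring, fused to a five-membered ring that holds the ether oxygen.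

As drawn, from left to right, this step is an intramolecular Diels-Alder reaction.

Where do your geometries come from? The saddle point and the minima on both sides were optimised at B3LYP-D3(BJ)/def2-SVP in the gas phase, and the saddle point has a cis ring fusion. Every other level you meet here is a single point on those geometries. So how high is the barrier, how much energy does the step release, and how far do those numbers differ from level to level?

What follows is electronic energy at B3LYP-D3(BJ)/def2-SVP in the gas phase wherever nothing else is named, with each barrier counted from the reactant at its lowest located minimum. For the climb to the saddle point, the calculation gives a 22.4 kcal/mol barrier in electronic energy above the reactant at its lowest located minimum at B3LYP-D3(BJ)/def2-SVP in the gas phase. The step as a whole comes to a -28.8 kcal/mol reaction energy in electronic energy between the separate, relaxed molecules of the two sides at B3LYP-D3(BJ)/def2-SVP in the gas phase.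

Now take the level whose name differs only in the basis set. The saddle point there stands at a 21.5 kcal/mol barrier in electronic energy above the reactant at its lowest located minimum at B3LYP-D3(BJ)/6-31G(d)//B3LYP-D3(BJ)/def2-SVP in the gas phase. The whole step carries a -29.5 kcal/mol reaction energy in electronic energy between the separate, relaxed molecules of the two sides at B3LYP-D3(BJ)/6-31G(d)//B3LYP-D3(BJ)/def2-SVP in the gas phase. Set against B3LYP-D3(BJ)/def2-SVP, B3LYP-D3(BJ)/6-31G(d)//B3LYP-D3(BJ)/def2-SVP moves the barrier, counted from the reactant at its lowest located minimum, by 1.0 kcal/mol, which counts as about the same, both in electronic energy in the gas phase.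

What about the three levels that share one basis set? Take them one functional after another. The first assigns the saddle point a 26.2 kcal/mol barrier in electronic energy above the reactant at its lowest located minimum at M06-2X/def2-TZVP//B3LYP-D3(BJ)/def2-SVP in the gas phase. For the whole step you get a -31.2 kcal/mol reaction energy in electronic energy between the separate, relaxed molecules of the two sides at M06-2X/def2-TZVP//B3LYP-D3(BJ)/def2-SVP in the gas phase. Set against B3LYP-D3(BJ)/def2-SVP, M06-2X/def2-TZVP//B3LYP-D3(BJ)/def2-SVP raises the barrier, counted from the reactant at its lowest located minimum, by 3.8 kcal/mol, both in electronic energy in the gas phase.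

The second assigns it a 25.7 kcal/mol barrier in electronic energy above the reactant at its lowest located minimum at ωB97M-V/def2-TZVP//B3LYP-D3(BJ)/def2-SVP in the gas phase. The whole step comes to a -35.8 kcal/mol reaction energy in electronic energy between the separate, relaxed molecules of the two sides at ωB97M-V/def2-TZVP//B3LYP-D3(BJ)/def2-SVP in the gas phase. Set against B3LYP-D3(BJ)/def2-SVP, ωB97M-V/def2-TZVP//B3LYP-D3(BJ)/def2-SVP raises the barrier, counted from the reactant at its lowest located minimum, by 3.3 kcal/mol, both in electronic energy in the gas phase.

The third assigns it a 27.0 kcal/mol barrier in electronic energy above the reactant at its lowest located minimum at ωB97X-D/def2-TZVP//B3LYP-D3(BJ)/def2-SVP in the gas phase. For the whole step you find a -34.6 kcal/mol reaction energy in electronic energy between the separate, relaxed molecules of the two sides at ωB97X-D/def2-TZVP//B3LYP-D3(BJ)/def2-SVP in the gas phase. Set against B3LYP-D3(BJ)/def2-SVP, ωB97X-D/def2-TZVP//B3LYP-D3(BJ)/def2-SVP raises the barrier, counted from the reactant at its lowest located minimum, by 4.6 kcal/mol, both in electronic energy in the gas phase.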